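`N[CH:5]([C:4](=O)C[CH:1]=[O:7])[NH2:9]`

Two bonds have to be made in this step, C4-C1 and O7-H9, and two have to be given up: C5-C4 breaks and N9-H9 breaks. The starting molecule `N[CH:5]([C:4](=O)C[CH:1]=[O:7])[NH2:9]` carries two amino groups on C5, a ketone carbon C4 next to it, and, one methylene group further on, the aldehyde carbon C1 with its oxygen O7. As C5 leaves C4, C5-N9 rises to a double bond, and the fragment departs as `[H]/[N:9]=[CH:5]/N`. The remaining carbons close on themselves. C4 is joined to C1 through the methylene carbon, so the new bond makes a ring of three carbons, and C1-O7 drops to a single bond while O7 takes up H9; the result is `O=[C:4]1C[CH:1]1[OH:7]`. At the saddle point the reacting atoms form a ring of six atoms, through which the hydrogen passes from nitrogen to oxygen.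

Saddle point and both adjoining minima were optimised at B3LYP-D3(BJ)/def2-SVP, and every other level discussed below is a single point on those structures. What this case can show is limited to these levels and this one saddle point. How high is the barrier at the level of the geometries, and what do the other levels make of it? A convention is needed beforehand: unless something else is named, an energy here is an electronic energy at B3LYP-D3(BJ)/def2-SVP in the gas phase, and a barrier is counted from the minimum at the reactant end of the path. For the fragmentation with ring closure the calculation gives a barrier of 56.5 kcal/mol in electronic energy above the minimum at the reactant end of the path at B3LYP-D3(BJ)/def2-SVP in the gas phase. The products lie at a reaction energy of 25.9 kcal/mol in electronic energy between the minima at the two ends of the path at B3LYP-D3(BJ)/def2-SVP in the gas phase.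

What does the dispersion term contribute? With the correction left out, the result is a barrier of 56.2 kcal/mol in electronic energy above the minimum at the reactant end of the path at B3LYP/def2-SVP//B3LYP-D3(BJ)/def2-SVP in the gas phase, beside a reaction energy of 24.1 kcal/mol in electronic energy between the minima at the two ends of the path at B3LYP/def2-SVP//B3LYP-D3(BJ)/def2-SVP in the gas phase. At B3LYP-D3(BJ)/def2-SVP, in electronic energy, the D3(BJ) dispersion term moves the barrier, counted from the minimum at the reactant end of the path, by 0.4 kcal/mol, which counts as about the same.

The remaining level differs in its name on both counts, and it returns a barrier of 64.5 kcal/mol in electronic energy above the minimum at the reactant end of the path at ωB97M-V/def2-TZVP//B3LYP-D3(BJ)/def2-SVP in the gas phase. Its value for the products is a reaction energy of 28.7 kcal/mol in electronic energy between the minima at the two ends of the path at ωB97M-V/def2-TZVP//B3LYP-D3(BJ)/def2-SVP in the gas phase. As for the barrier, going from B3LYP-D3(BJ)/def2-SVP to ωB97M-V/def2-TZVP//B3LYP-D3(BJ)/def2-SVP, in electronic energy in the gas phase, raises the barrier, counted from the minimum at the reactant end of the path, by 8.0 kcal/mol.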